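`[CH2:4]1c2ccccc2[O:8][C@@H:9]1[C:1]([NH:6][c:7]1[c:2](C)ccc(c1)C)=[O:3]`

On C1 sit the carbonyl oxygen O3 and the ring carbon C9; on N6 sit the hydrogen H6 and the aromatic carbon C7. C9 belongs to a five-membered ring fused to a benzene ring. That ring puts its oxygen O8 directly on C9, and the methylene carbon C4 is the other ring neighbour of C9. C7 belongs to a separate benzene ring, with a methyl group on its neighbour C2 and another methyl group further round the ring.

Here is the molecule: `[CH2:4]1c2ccccc2[O:8][C@@H:9]1[C:1]([NH:6][c:7]1[c:2](C)ccc(c1)C)=[O:3]`

No bond forms or breaks: this is a rotation around the carbon-nitrogen bond in an N-aryl amide. The moving part is C1-N6, with O3 and C9 on one end and H6 and C7 on the other. Geometries and energies stem from a neural network potential, OrbMol v2.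

The drawing leaves several things open, and these are the ones I want to settle. Which neighbour on N6 shares a side with O3 at each end of the path? Which way do H6 and C7 point at the top? How far does C1-N6 stretch there, and does N6 stay in the plane of its three neighbours? Does H6 begin or end in contact with the ring oxygen O8? Do the bonds on either side of the axis hold still, or do they join in? And how much energy does the whole trip take?

First the bookkeeping of the two sides: the side of O3 is held by C7 in the form it leaves and by H6 in the form it reaches. The dihedral angle O3-C1-N6-H6 reads 74° at the transition state, against about -175° in the form it leaves and about 5° in the form it reaches. At the transition state the torsion angle O3-C1-N6-C7 comes to -60°; it is about 5° in the form it leaves and about -175° in the form it reaches. At the transition state C7 and H6 straddle the carbonyl plane and lean toward O3.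

Next, the axis and the nitrogen. C1-N6 stands at 1.44 Å in the transition structure, against 1.35 Å in the form it leaves and 1.36 Å in the form it reaches. The angle sum at N6 goes from 360° in the form it leaves to about 345° in the transition structure and to 360° in the form it reaches.

Then the contact between the amide hydrogen and the ring oxygen. The contact H6···O8 comes to 3.6 Å at the transition state, against 2.1 Å in the form it leaves and 3.9 Å in the form it reaches. The potential imitates ωB97M-V with def2-TZVPD.

Now the neighbouring bonds, aryl end first. The group joined through C7-N6 turns as well, and the twist about C7-N6 (zero when flat) goes from about 65° in the form it leaves to about 25° in the transition state and to about 70° in the form it reaches. C1-C9 turns as well on the way, and the torsion angle N6-C1-C9-C4 is about 125° in the form it leaves, 61° at the saddle point and about 115° in the form it reaches.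

Last come the energies. The zero is the starting form, with gas-phase electronic energy. The path crosses a 19.1 kcal/mol barrier. The path was traced from a single starting conformer. The end lies 4.2 kcal/mol above the start. The same saddle point gives 14.9 kcal/mol for the reverse step. Only one of the two ways over the top was calculated.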